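`CC/[C:3](C)=[S+:5]/[O-:7].FC(F)(F)[C:9]#[CH:8]>>CC[C@:3]1(C)[S:5][O:7][CH:8]=[C:9]1C(F)(F)F`

`CC/[C:3](C)=[S+:5]/[O-:7].c1coc([C:9]#[CH:8])n1>>CC[C@:3]1(C)[S:5][O:7][CH:8]=[C:9]1c1ncco1`

Taken from left to right as drawn, the one reaction is a 1,3-dipolar cycloaddition of a sulfine (a thiocarbonyl oxide) to an alkyne and so is the other.

The sulfine on the left-hand side is one and the same in both, the trifluoromethyl member and the oxazol-2-yl member: C3 carries a methyl and an ethyl group and is double-bonded to S5, and S5 carries O7, with a formal plus charge on S5 and a formal minus charge on O7. Its partner on the left is a terminal alkyne, with the triple bond between C9 and C8 and a hydrogen on C8. On the right-hand side each member has one product, a ring of five atoms: C3, S5, O7, C8 and C9. Two bonds are new there, C3-C9 and O7-C8. C3-S5 drops to a single bond, C9-C8 is a double bond on that side, and the two formal charges are gone. No bond is lost outright. The one group changed is the one on C9: a carbon with three fluorines in the trifluoromethyl member, and in the oxazol-2-yl member a five-membered ring bound through the carbon between its nitrogen and its oxygen. On both sides it sits directly on C9, an atom whose bonds change: on the alkyne end on the left, on a ring carbon on the right.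

Lower means more negative or less positive, and a lower member is named only where the two differ by more than 1.0 kcal/mol; structures are not part of the comparison: reactants and products are those optimised at B3LYP-D3(BJ)/def2-SVP for both levels; the four reaction energies are electronic energies, computed for the gas phase; right-hand side less left-hand side, taken between the separate, relaxed molecules of the two sides: that is either member's reaction energy.

At B3LYP/def2-SVP, -61.0 kcal/mol is computed as the reaction energy of the trifluoromethyl member, -58.4 kcal/mol as that of the oxazol-2-yl member: the trifluoromethyl member is lower in reaction energy by 2.6 kcal/mol.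

The trifluoromethyl member's reaction energy at B3LYP-D3(BJ)/def2-SVP amounts to -69.6 kcal/mol, the oxazol-2-yl member's to -67.9 kcal/mol: a difference of 1.7 kcal/mol, and the trifluoromethyl member lies lower.

On paper, the oxazol-2-yl member's reaction forwards and the trifluoromethyl member's backwards add up to an exchange, whose energy is the oxazol-2-yl member's reaction energy less the trifluoromethyl member's.

Between B3LYP/def2-SVP and B3LYP-D3(BJ)/def2-SVP the shifts in reaction energy are -8.6 kcal/mol for the trifluoromethyl member, -9.5 kcal/mol for the oxazol-2-yl member; with its sign, the difference is +2.6 kcal/mol before and +1.7 kcal/mol after the change, 0.9 kcal/mol apart.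

For 566 pairs from 461 reactions of the class, 0.7 kcal/mol is the median size of a difference's change, 8.4 kcal/mol that of a reaction energy's shift; in eight pairs out of ten the change is 1.3 kcal/mol or less; of 429 pairs with a lower member at B3LYP/def2-SVP, that member is still the lower at B3LYP-D3(BJ)/def2-SVP in 390, the other one in 1, and the call is too close in 38; this pair is part of that count.

Looking ahead to the next pair of this class, no correction is applied: the difference at B3LYP/def2-SVP is taken over at B3LYP-D3(BJ)/def2-SVP, and eight times out of ten that misses by 1.3 kcal/mol or less; the ranking is kept in 390 of 429 ranked pairs; for a single reaction energy the median shift is 8.4 kcal/mol, two times the difference's 0.7 kcal/mol or more; whether either level is right in itself, these counts do not say.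

Held against that rule, this pair's difference changes by 0.9 kcal/mol, within the rule's 1.3 kcal/mol; the ranking is the same both times: the trifluoromethyl member lies lower at B3LYP/def2-SVP and at B3LYP-D3(BJ)/def2-SVP.

How often such an estimate holds was counted on some computed cases of the class; for further cases it may hold less often.

A basis as small as def2-SVP describes oxidised sulfur poorly. On the same geometries the more reliable ωB97M-V/def2-TZVP gives reaction energies of -56.6 kcal/mol for the trifluoromethyl member and -55.6 kcal/mol for the oxazol-2-yl member.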